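A: How high is the barrier of this step?

B: Before that, the drawing. `[CoH:6]<-1(<-[CH2:2]=[CH:5]1c1n(c([nH]c(=O)c1C)=O)COCCO)(<-[C-]#[O+])(<-[C-:1]#[O+])<-[P:3](C)(c1ccccc1)C>>[Co:6](<-[C-]#[O+])(<-[C-:1]#[O+])([C@@H:5]([CH3:2])c1n(c([nH]c(c1C)=O)=O)COCCO)<-[P:3](C)(C)c1ccccc1`

A: I read a cobalt centre, Co6, bonded to a hydride, H6, and holding the alkene C2-C5 side-on. C5 carries a uracil ring, and that ring bears a methyl group on carbon and a hydroxyethoxymethyl group on nitrogen.

B: At the start Co6 carries dimethylphenylphosphine and two carbon monoxide ligands.

A: At the end of the drawing Co6 is bonded to C5, and C2 has become a methyl group carrying the former H6. C5 also gets a marked stereocentre. What kind of step is that?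

B: As drawn, the step is an insertion of an alkene into a cobalt-hydrogen bond that gives the branched alkyl.

A: Which atoms do the work?

B: C2-H6 forms while Co6-H6 and Co6-C2 turn into an agostic contact.

A: Is H6 cut off from the metal in the end form?

B: The drawing omits it, but at the end H6 and C2 are still held by Co6, an agostic contact.

A: How does the alkene lie at the start?

B: The alkene starts turned across the bond from Co6 to H6 and must line up on the way.

A: And where does the phosphine stand?

B: On Co6, P3 starts opposite H6, and at the end it still stands opposite H6.

A: Which spin state applies here?

B: All three points were treated with paired spins, as a singlet.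

A: And the source?

B: Both geometries and energies were computed with a neural network potential, OrbMol v2; OrbMol v2 imitates ωB97M-V/def2-TZVPD, and a small network taught at that level on like steps corrected both geometries and energies.

A: What happens around the moving hydrogen?

B: At the transition state C2-H6 is 1.69 Å, after the step 1.21 Å. Co6-H6 is 1.49 Å at the transition state, against 1.45 Å before the step and 1.65 Å after the step.

A: And around the carbons?

B: Co6-C2 is 2.05 Å before the step, 2.11 Å at the transition state and 2.14 Å after the step. At the saddle point C5-C2 comes to 1.41 Å; it is 1.40 Å before the step and 1.48 Å after the step. Co6-C5 passes from 2.11 Å in the transition structure to 2.01 Å after the step.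

A: What do the other ligands on Co6 do?

B: Co6-P3 is 2.23 Å before the step, 2.20 Å at the saddle point and 2.17 Å after the step. Co6-C1 runs from 1.78 Å before the step to 1.80 Å in the transition structure and to 1.83 Å after the step.

A: What is the geometry of the hydrogen and the carbon at the top of the path?

B: At the transition state the angle C5-Co6-H6 comes to 89°.

A: Back to my opening question, then.

B: The scale is gas-phase electronic energy, from the starting minimum. The path crosses a saddle point 2.4 kcal/mol above the start. The barrier is that of one starting conformer.

A: Where does the step end up?

B: The second minimum sits 3.2 kcal/mol below the first, and this step carries a barrier that comes to 5.6 kcal/mol for the way back.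

A: What limits these energies?

B: In one direction, forward or back, the barrier lies near the method's error. Zero-point energy is missing from the electronic energies, and a hydrogen moves in this step.

A: What else was left aside?

B: Forms with the ligands rearranged were not computed. No other reactive group of the molecule was tested. The remaining steps of the cycle were left out. The calculation did not choose which carbon ends on cobalt; the drawing set it.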